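`C[CH2:7][C:8](=O)[N-:1][Cl:5]`

Let's start with what you can read off the drawing. You have an anion. N1 carries the negative charge and has two neighbours, Cl5 and the carbonyl carbon C8. C8 holds a doubly bonded oxygen, and its third neighbour is C7, the methylene carbon of an ethyl group. Notice where C7 stands: next door to C8 and two bonds away from N1. Here is the whole change as drawn: `C[CH2:7][C:8](=O)[N-:1][Cl:5]>>C[CH2:7][N:1]=[C:8]=O.[Cl-:5]`

As drawn, from left to right, this step is a Hofmann rearrangement of an N-haloamide anion to an isocyanate and a halide ion.

Now compare the two sides, atom by atom. On the right, C7 sits on N1, so C7-N1 is a new bond and C7-C8 breaks. Cl5 stands alone on the right as a chloride ion, so N1-Cl5 breaks. C8 keeps its oxygen and its link to N1, and C8-N1 rises to a double bond. That makes one bond that forms and two that break, with N1 in the middle of the action.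

What the drawing leaves open is how these changes share out along the path, and what the step costs. For that you need the calculation, and two conventions go with it. Unless something else is named, an energy here is an electronic energy at B3LYP-D3(BJ)/ma-def2-SVP (with p functions on hydrogen) in a conductor-like polarizable continuum model of water, and a barrier is counted from the minimum at the reactant end of the path; the geometries were optimised in that medium too. By bond order is meant the Wiberg bond order in the IAO basis, by charge the IAO charge.

Now walk the path from the reactant end. Put your eye on N1 and its bonds to C7 and Cl5, and keep C7-C8 in view. 23% into the stretch of the path in which the bonds change, the electronic energy at B3LYP-D3(BJ)/ma-def2-SVP (with p functions on hydrogen) in a conductor-like polarizable continuum model of water stands at 11.1 kcal/mol above the minimum at the reactant end of the path; C7-N1 is 2.21 Å long (bond order 0.12), C7-C8 is 1.60 Å long (0.80), N1-Cl5 is 2.28 Å long (0.59).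

Where does the transition state lie? The transition state lies at 38% of the stretch of the path in which the bonds change.

How high is it? The calculation finds a barrier in electronic energy above the minimum at the reactant end of the path at B3LYP-D3(BJ)/ma-def2-SVP (with p functions on hydrogen) in a conductor-like polarizable continuum model of water that comes to 14.2 kcal/mol. Beside it stands a barrier in electronic energy above the minimum at the reactant end of the path at ωB97M-V/def2-TZVP//B3LYP-D3(BJ)/ma-def2-SVP (with p functions on hydrogen) in a conductor-like polarizable continuum model of water that comes to 20.7 kcal/mol.

And how do C7-N1, C7-C8 and N1-Cl5 stand at that point? 38% into the stretch of the path in which the bonds change, the electronic energy at B3LYP-D3(BJ)/ma-def2-SVP (with p functions on hydrogen) in a conductor-like polarizable continuum model of water stands at 14.2 kcal/mol above the minimum at the reactant end of the path; C7-N1 is 2.08 Å long (bond order 0.28), C7-C8 is 1.71 Å long (0.59), N1-Cl5 is 2.47 Å long (0.29).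

Has N1-Cl5 moved further along than the other two there? N1-Cl5 is further along than C7-N1 at the transition state, and at the transition state, N1-Cl5 is further along than C7-C8.

And how far have the three bonds come at that point? The three forming and breaking bonds have made 44% of their change in bond order at the transition state, on average: by that measure (under 40% early, over 60% late) it is central; where it lies on the way, in per cent of the stretch, is another measure.

Do the bonds change together or one after the other? Along the path C7-N1 lags behind N1-Cl5, and along the path N1-Cl5 changes before C7-C8. Bond by bond, N1-Cl5 is half changed at 30% of the stretch of the path in which the bonds change, C7-C8 is half changed at 45% of that stretch and C7-N1 is half changed at 55% of that stretch. The path runs in one stage.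

Now return to C7-N1, with C7-C8 and N1-Cl5 beside it. 97% into the stretch of the path in which the bonds change, the electronic energy at B3LYP-D3(BJ)/ma-def2-SVP (with p functions on hydrogen) in a conductor-like polarizable continuum model of water stands at 26.9 kcal/mol below the minimum at the reactant end of the path; C7-N1 is 1.52 Å long (bond order 0.88), C7-C8 is 2.15 Å long (0.05), N1-Cl5 is 3.08 Å long (0.01). At 97% of that stretch the path is not yet at its end: the energy there lies 18.9 kcal/mol above the minimum at the product end of the path. For the whole step you get a reaction energy in electronic energy between the minima at the two ends of the path at B3LYP-D3(BJ)/ma-def2-SVP (with p functions on hydrogen) in a conductor-like polarizable continuum model of water that comes to -45.8 kcal/mol. This step's reaction energy is better taken from ωB97M-V/def2-TZVP, which on the same geometries gives -38.3 kcal/mol.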